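Student: How high is the barrier of this step, and how does the number depend on the level that is named with it?

Tutor: Start with the structure, `[H]/N=[C:4](/C[NH:7][C:1]#N)[N:2](C)C`. C4 is the carbon of an amidine unit. It carries a double bond to an imine nitrogen that bears one hydrogen, a single bond to N2, and a single bond to a methylene group. N2 bears two methyl groups. The methylene group leads on to N7, which carries one hydrogen and the cyano carbon C1, and C1 is triply bonded to its terminal nitrogen.

Now the products, `[H]/N=[C:4]1/C[NH:7]1` and `C[N:2](C)[C:1]#N`. The cyano group has changed its nitrogen: N7-C1 breaks and N2-C1 forms. The amidine carbon has changed partners as well: N2-C4 breaks and N7-C4 forms. N7 is already joined to C4 through the methylene group, so the new bond closes a ring of three atoms in the imine product, while the dimethylamino group leaves as part of the second product. At the saddle point the reacting atoms C1, N2, C4 and N7 form a ring of four atoms.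

The saddle point and the minima on both sides were optimised at B3LYP-D3(BJ)/def2-SVP; each further level is a single point on those structures. What does this exchange of partners cost, and what does each level say? One convention comes ahead of the energies: energies are given in electronic energy at B3LYP-D3(BJ)/def2-SVP in the gas phase, unless something else is named, and a barrier is counted from the minimum at the reactant end of the path.

For the climb to the saddle point, keeping the structures of the saddle point and of the minima on both sides as B3LYP-D3(BJ)/def2-SVP gave them, the barrier in electronic energy above the minimum at the reactant end of the path in the gas phase is 94.7 kcal/mol at B3LYP-D3(BJ)/def2-SVP, 95.9 kcal/mol at M06-2X/def2-TZVP and 95.7 kcal/mol at ωB97M-V/def2-TZVP.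

Next come the reaction energies. The geometry's own level yields a reaction energy in electronic energy between the minima at the two ends of the path at B3LYP-D3(BJ)/def2-SVP in the gas phase that comes to 40.9 kcal/mol. The second level in the series has a reaction energy in electronic energy between the minima at the two ends of the path at M06-2X/def2-TZVP//B3LYP-D3(BJ)/def2-SVP in the gas phase that comes to 38.4 kcal/mol. The third has a reaction energy in electronic energy between the minima at the two ends of the path at ωB97M-V/def2-TZVP//B3LYP-D3(BJ)/def2-SVP in the gas phase that comes to 39.7 kcal/mol.

Now the shifts of the barrier, in the same order of levels. Going from B3LYP-D3(BJ)/def2-SVP to M06-2X/def2-TZVP//B3LYP-D3(BJ)/def2-SVP, in electronic energy in the gas phase, raises the barrier, counted from the minimum at the reactant end of the path, by 1.2 kcal/mol. Going from B3LYP-D3(BJ)/def2-SVP to ωB97M-V/def2-TZVP//B3LYP-D3(BJ)/def2-SVP, in electronic energy in the gas phase, raises the barrier, counted from the minimum at the reactant end of the path, by 1.1 kcal/mol.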